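Start with what is drawn. The starting material, `COC(OC)[C@@:5]1(C)[CH2:3][O:8][C:9]1=O`, is a lactone with a four-membered ring. The ring atoms are C5, C3, O8 and C9. C5 is quaternary and carries a methyl group and a dimethoxymethyl group, C3 is a plain methylene, O8 is the ring oxygen, and C9 is the carbonyl carbon. The two groups on C5 are bystanders: every bond that changes lies in the ring.

The ring can come apart in two ways, and each way breaks two ring bonds that lie opposite each other. On the ketene path C5-C3 and O8-C9 break, while C5-C9 rises to a double bond and C3-O8 does too. The whole change reads `COC(OC)[C@@:5]1(C)[CH2:3][O:8][C:9]1=O>>COC(OC)[C:5](C)=[C:9]=O.[CH2:3]=[O:8]`. The products are the ketene `COC(OC)[C:5](C)=[C:9]=O` and formaldehyde, `[CH2:3]=[O:8]`. On the carbon dioxide path C5-C9 and C3-O8 break, while C5-C3 rises to a double bond and O8-C9 gains double-bond character. The whole change reads `COC(OC)[C@@:5]1(C)[CH2:3][O:8][C:9]1=O>>COC(OC)[C:5](C)=[CH2:3].O=[C:9]=[O:8]`. The products are the alkene `[CH2:3]=[C:5](C)C(OC)OC` and carbon dioxide, `O=[C:9]=[O:8]`. Each path breaks one bond at C5 and one bond at O8, and the two paths share the same starting ring.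

The forecaster reasoned that the transition state of each cleavage would stay close to its products. It reasoned that carbon dioxide would be an exceptionally stable fragment and that this cleavage would run downhill. The forecaster argued that the ketene and formaldehyde would be reactive fragments that would prefer to recombine. It thought that this cleavage would be uphill, with a barrier above that energy. The forecaster judged that the groups on C5 would modulate this and would not reverse it. The forecaster expected that the loss of carbon dioxide would have the lower barrier, with a clear margin to the ketene path.

What follows is electronic energy at ωB97M-V/def2-TZVP on geometries from B3LYP-D3(BJ)/def2-SVP in the gas phase wherever nothing else is named, with each barrier counted from the reactant at its lowest located minimum. The blind forecast that the loss of carbon dioxide path would have the lower barrier holds: the barrier in electronic energy above the reactant at its lowest located minimum at ωB97M-V/def2-TZVP//B3LYP-D3(BJ)/def2-SVP in the gas phase on the loss of carbon dioxide path, 43.0 kcal/mol, is lower than that on the loss of a ketene path, 63.5 kcal/mol. On the size of the gap, the blind forecast of 12.0 kcal/mol for the gap by which the loss of carbon dioxide path would lie below the other, both barriers taken in electronic energy above the reactant at its lowest located minimum at ωB97M-V/def2-TZVP//B3LYP-D3(BJ)/def2-SVP in the gas phase, came out 8.5 kcal/mol too small.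

Now to the transition states. Bond orders are Wiberg bond orders in the IAO basis, at B3LYP-D3(BJ)/def2-SVP. On the ketene side the bonds to watch are C5-C3 and O8-C9. C5-C3 has made 63% of its change in bond order at the transition state of the loss of a ketene path, and O8-C9 has made 72% of its change in bond order. On the carbon dioxide side the bonds to watch are C5-C9 and C3-O8. C5-C9 has made 45% of its change in bond order at the transition state of the loss of carbon dioxide path, and C3-O8 has made 72% of its change in bond order.

Next, the products set against the lactone: the reaction energy in electronic energy between the separate, relaxed molecules of the two sides at ωB97M-V/def2-TZVP//B3LYP-D3(BJ)/def2-SVP in the gas phase on the loss of a ketene path, 41.3 kcal/mol, is higher than that on the loss of carbon dioxide path, -9.4 kcal/mol. Taking the two paths side by side, the loss of carbon dioxide path is favoured over the loss of a ketene path, of the paths computed. In numbers, the barrier in electronic energy above the reactant at its lowest located minimum at ωB97M-V/def2-TZVP//B3LYP-D3(BJ)/def2-SVP in the gas phase of the loss of a ketene path lies 20.5 kcal/mol above that of the loss of carbon dioxide path.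

What sets the two saddle points apart? Take their place along each path. The transition state of the loss of carbon dioxide path is central, and the transition state of the loss of a ketene path is late. Then comes the share of change in the ring bonds that break: the mean share of their change in bond order that the two breaking bonds have made at the transition state of the loss of a ketene path, 68%, is larger than that at the transition state of the loss of carbon dioxide path, 59%. How evenly do the two breaking bonds move on each path? The synchronicity at the transition state of the loss of carbon dioxide path, 0.77, is smaller than that at the transition state of the loss of a ketene path, 0.93. Within the carbon dioxide path, at the transition state of the loss of carbon dioxide path, C5-C9 is less advanced than C3-O8. For the two barriers once more, the barrier in electronic energy above the reactant at its lowest located minimum at B3LYP-D3(BJ)/def2-SVP in the gas phase on the loss of carbon dioxide path, 38.7 kcal/mol, is lower than that on the loss of a ketene path, 59.3 kcal/mol.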